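`CC[C+]([CH:7]=[CH2:2])[C:1](Cl)=[CH2:3]`

Student: What does it take for this cation to close its ring?

Tutor: Let's pin that down with one question: how close must C2 and C3 come before the step is past its saddle point? Begin with the drawing: `CC[C+]([CH:7]=[CH2:2])[C:1](Cl)=[CH2:3]>>CCC1=[C:1](Cl)[CH2:3][CH2:2][CH+:7]1`.

As drawn, from left to right, this step is a 4 pi electrocyclic ring closure of a pentadienyl cation.

Read the left side slowly. The central carbon bears the formal positive charge and an ethyl group, and two further carbons are attached to it. One is C7, which is double-bonded to the methylene end C2. The other is C1, which carries the chlorine and is double-bonded to the methylene end C3. On the right stands a five-membered ring. C2-C3 is the new bond that closes it, and the drawing shows no bond that breaks. C2-C7 drops to a single bond, and so does C1-C3. The formal positive charge now stands on C7, and C1 is double-bonded to the carbon with the ethyl group.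

So, how close are the two methylene ends at the top of the path? The optimised structure has a C2-C3 distance of 2.34 Å at the transition state. For comparison, the finished ring has a C2-C3 distance of 1.53 Å at the product end of the path.

How far has the new bond come by then? Charges are IAO charges and bond orders are Wiberg bond orders in the IAO basis, at B3LYP-D3(BJ)/def2-SVP. The saddle point carries a bond order of 0.33 for C2-C3 at the transition state, and C2-C3 has made 27% of its change in bond order.

What about the two bonds drawn double in the reactant? Here the calculation has a bond order of 1.48 for C2-C7 at the transition state and a bond order of 1.47 for C1-C3.

Where does that place the saddle point on the path? The saddle point is early, and the path runs in one stage.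

Now for the cost. Unless something else is named, an energy here is an electronic energy at ωB97M-V/def2-TZVP on geometries from B3LYP-D3(BJ)/def2-SVP in the gas phase, and a barrier is counted from the minimum at the reactant end of the path. The climb comes out as a barrier of 5.0 kcal/mol in electronic energy above the minimum at the reactant end of the path at ωB97M-V/def2-TZVP//B3LYP-D3(BJ)/def2-SVP in the gas phase.

And where does the step end? Closing the ring to `CCC1=C(Cl)CC[CH+]1` comes with a reaction energy of -32.5 kcal/mol in electronic energy between the minima at the two ends of the path at ωB97M-V/def2-TZVP//B3LYP-D3(BJ)/def2-SVP in the gas phase.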